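In `CC(C)(C(F)(F)F)[C:7]#[CH:3].C[S:8][OH:4]>>CC(C)(C(F)(F)F)[C:7](=[CH2:3])[S@@:8](C)=[O:4]`, C3-H4 and C7-S8 have to be made and O4-H4 has to be broken. The alkyne is `[CH:3]#[C:7]C(C)(C)C(F)(F)F` and its partner is `C[S:8][OH:4]`. H4 moves from O4 to C3, the end carbon of the alkyne, and S8 bonds to C7, the inner carbon.

Now swap one group. The trifluoromethyl group stands on the carbon that carries the two methyl groups, and that carbon is bonded to C7. In the other reaction the alkyne is `[CH:3]#[C:7]C(C)(C)c1cccc(Cl)c1`, with a 3-chlorophenyl group in the same place and the partner unchanged. The group stands on none of the reacting atoms: one carbon lies between it and C7.

As a chemist looking at those two drawings, I have three questions. How high is the barrier in each case? Does the swap reach the new bond at C7, and does it reach the hydrogen on its way to the other end of the alkyne? Where does each reaction end up?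

For the energies, unless something else is named, barriers are counted from the separated molecules and given in electronic energy, in the gas phase, at ωB97M-V/def2-TZVP//B3LYP-D3(BJ)/def2-SVP. From the 3-chlorophenyl member to the trifluoromethyl member the barrier in electronic energy above the separated molecules at ωB97M-V/def2-TZVP//B3LYP-D3(BJ)/def2-SVP in the gas phase goes up by 3.6 kcal/mol, from 9.5 kcal/mol to 13.1 kcal/mol.

Next come the two transition states, side by side. Charges are IAO charges and bond orders are Wiberg bond orders in the IAO basis, at B3LYP-D3(BJ)/def2-SVP. C7 is the reacting atom with the changed group one carbon away, so the bond to look at is C7-S8: how long is it in each member? And how long are the two bonds of the hydrogen transfer, C3-H4 and O4-H4? What charges sit on C7, S8, O4 and H4? In the calculation, the two members are about the same in the C3-H4 distance, the C7-S8 distance, the O4-H4 distance, the charge on C7, the charge on S8, the charge on O4 and the charge on H4, all at the transition state.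

That leaves C3, the carbon receiving the hydrogen. The charge on C3 at the transition state of the 3-chlorophenyl member, -0.37 e, is more negative than that at the transition state of the trifluoromethyl member, -0.34 e.

How evenly is the hydrogen shared between its old bond and its new one? At the transition state of the 3-chlorophenyl member, O4-H4 and C3-H4 are about equally far along, and at the transition state of the trifluoromethyl member, O4-H4 and C3-H4 are about equally far along.

Where does each saddle point stand on its path? The transition state of the 3-chlorophenyl member is central, and the transition state of the trifluoromethyl member is early.

Both products carry S8 on C7 and a methylene end at C3, the C3-C7 triple bond has dropped to a double bond, and S8 now holds O4 as a double bond. For where the two reactions finish, the reaction energy in electronic energy between the separate, relaxed molecules of the two sides at ωB97M-V/def2-TZVP//B3LYP-D3(BJ)/def2-SVP in the gas phase for the trifluoromethyl member, -27.8 kcal/mol, is higher than that for the 3-chlorophenyl member, -30.9 kcal/mol.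

One comparison of the two barriers remains. The barrier in electronic energy above the separated molecules at B3LYP-D3(BJ)/def2-SVP in the gas phase for the 3-chlorophenyl member, 3.2 kcal/mol, is lower than that for the trifluoromethyl member, 6.9 kcal/mol.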